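The forecaster could see two drawn structures, `[H]/N=C(\N)[N:1](C)[O:5][CH2:9]C` and `[H]/N=C(\N)[N+:1](C)([O-:5])[CH2:9]C`, the list of bonds that change, and the method to be used. It could see no energy, no distance and no charge from the calculation.

What do the structures themselves say? In the reactant the ethyl group hangs on O5 through its methylene carbon C9, and O5 is bonded to N1, which also carries a methyl group and the carbon of the amidine-like unit. In the product C9 sits on N1, which now bears a formal positive charge, and O5 bears a formal negative charge. The bond C9-N1 forms and the bond C9-O5 breaks, while N1 and O5 stay joined in both drawings.

How would the transition state look? The forecaster pictured C9 bridging N1 and O5 in a three-membered arrangement. The forecaster reasoned that separated charges with nothing around to steady them should make the product costly, so the transition state should come late.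

How high would the barrier be? The forecaster judged a saturated carbon with no conjugating group to be a poor migrating group. It reasoned that the neighbouring imine carbon should draw on the lone pair of N1, so N1 should be a weaker partner for C9. A very high barrier was expected.

How long would the two bonds be? The forecaster expected the new bond to be already fairly short and the old one considerably stretched, with the carbon-oxygen distance expected to be the longer of the two.

Now the geometry. The optimised saddle point, marked by a single imaginary frequency of 809i cm-1, has a C9-N1 distance of 1.88 Å at the transition state. The forecast of 1.98 Å for C9-N1 is 0.10 Å longer than the calculated value and counts as a hit.

The other bond starts from a C9-O5 distance of 1.44 Å at the reactant end of the path, and the saddle point shows a C9-O5 distance of 1.91 Å at the transition state. On this distance, the forecast of 2.06 Å for C9-O5 is 0.15 Å longer than the calculated value and counts as a hit.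

How high is the climb? For what comes next, the level is ωB97M-V/def2-TZVP//B3LYP-D3(BJ)/def2-SVP in the gas phase and the energies are given in electronic energy, unless something else is named; a barrier is counted from the minimum at the reactant end of the path. The calculation finds a barrier in electronic energy above the minimum at the reactant end of the path at ωB97M-V/def2-TZVP//B3LYP-D3(BJ)/def2-SVP in the gas phase that comes to 69.0 kcal/mol. The blind forecast of 56.0 kcal/mol for the barrier in electronic energy above the minimum at the reactant end of the path at ωB97M-V/def2-TZVP//B3LYP-D3(BJ)/def2-SVP in the gas phase lies 13.0 kcal/mol under the calculated value.

Where on the path does the saddle point lie? Here the charges are IAO charges and the bond orders are of Wiberg's kind, in the IAO basis, at B3LYP-D3(BJ)/def2-SVP. By that count, C9-N1 has made 47% of its change in bond order at the transition state, and C9-O5 has made 64% of its change in bond order. Over both bonds, the two forming and breaking bonds have made 56% of their change in bond order on average. As to the position, the blind forecast that the transition state would be late does not hold: the transition state is central.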